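`Clc1ccccc1[C:7](=[O:9])/[CH:8]=[CH:6]\[O:1][SiH3:4]`

Notes to self: read the drawing before anything else. C7 is the ketone carbon. It carries the ortho-chlorophenyl ring and the double-bonded oxygen O9. C6 at the far end of the chain carries one hydrogen and the oxygen O1, and O1 holds Si4, a silyl group with three hydrogens on silicon. C8, with its one hydrogen, joins C7 to C6.

The reaction as drawn: `Clc1ccccc1[C:7](=[O:9])/[CH:8]=[CH:6]\[O:1][SiH3:4]>>Clc1ccccc1/[C:7]([O:9][SiH3:4])=[CH:8]/[CH:6]=[O:1]`.

The step drawn here, read from left to right, is a 1,5-shift of a silyl group between the two oxygens of a silyl enol ether of a 1,3-dicarbonyl compound.

Reading the two sides against each other, O9-Si4 forms and O1-Si4 breaks. In the drawing, C7-C8 rises to a double bond, C6-O1 rises to a double bond, O9-C7 drops to a single bond, and C8-C6 drops to a single bond.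

From these structures the forecaster pictured silicon bound to both oxygens at once, in a closed cycle through O1, C6, C8, C7 and O9. Silicon should tolerate five-coordination, and the forecaster argued that the two bond changes should run in concert, with neither clearly ahead. The forecaster expected a single transition state with no hidden intermediate. The forecaster reasoned that the differences between the two ends would roughly cancel, so the transition state should sit about midway. The forecaster guessed a barrier height too, and it reasoned from an easily reached cyclic geometry and a well-stabilised silicon.

Now the path itself. What follows is electronic energy at B3LYP-D3(BJ)/def2-SVP in the gas phase wherever nothing else is named, with each barrier counted from the minimum at the reactant end of the path. By bond order is meant the Wiberg bond order in the IAO basis. The atoms to watch are Si4, O9 and O1. 3% into the stretch of the path in which the bonds change, the electronic energy at B3LYP-D3(BJ)/def2-SVP in the gas phase stands at 0.5 kcal/mol above the minimum at the reactant end of the path; O9-Si4 is 2.35 Å long (bond order 0.16), O1-Si4 is 1.74 Å long (0.68).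

Where does the transition state lie? The transition state comes at 58% of the stretch of the path in which the bonds change. The blind forecast that the transition state would be central holds: judged by how far the bond changes have come at the transition state, 51% on average (under 40% early, over 60% late), the transition state is central; the per cent of the stretch says where it lies on the way, which is another measure.

Do O9-Si4 and O1-Si4 change together or one after the other? The blind forecast that the two bonds would change together along the path is left without a verdict here. As for the shape of the path, the forecast that the path would run in one stage holds: the path runs in one stage.

How high is the climb? The calculation gives a 6.2 kcal/mol barrier in electronic energy above the minimum at the reactant end of the path at ωB97M-V/def2-TZVP//B3LYP-D3(BJ)/def2-SVP in the gas phase. Beside it stands a 5.7 kcal/mol barrier in electronic energy above the minimum at the reactant end of the path at B3LYP-D3(BJ)/def2-SVP in the gas phase. The blind forecast of 18.0 kcal/mol for the barrier in electronic energy above the minimum at the reactant end of the path at B3LYP-D3(BJ)/def2-SVP in the gas phase lies 12.3 kcal/mol over the calculated value.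

Back to Si4 and its two oxygens, on the far side of the saddle point. 75% into the stretch of the path in which the bonds change, the electronic energy at B3LYP-D3(BJ)/def2-SVP in the gas phase stands at 3.4 kcal/mol above the minimum at the reactant end of the path; O9-Si4 is 1.82 Å long (bond order 0.58), O1-Si4 is 2.01 Å long (0.34).

The point at 75% of that stretch is not the path's end: its energy stands 2.3 kcal/mol above the minimum at the product end of the path. The step carries a reaction energy of 1.1 kcal/mol in electronic energy between the minima at the two ends of the path at B3LYP-D3(BJ)/def2-SVP in the gas phase.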